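`C[C:6](C)=[N:3]O[CH:5]=[O:1]`

The step, with the labels on C5, O1, N3 and C6 that I need for the bonds to make and break: `C[C:6](C)=[N:3]O[CH:5]=[O:1]>>C[C:6]1(C)[O:1][C@H:5]2O[N:3]21`. In this step a carbon-nitrogen bond forms, a carbon-oxygen bond forms, a carbon-nitrogen double bond becomes a single bond and a carbon-oxygen double bond becomes a single bond; the steps of its class, steps that start from one molecule, taken from two public data sets and computed anew, all share this pattern of bonds between the same elements. For the class it counts which bonds change and which of them share an atom, nothing else in the molecule; no member has more than 8 non-hydrogen atoms.

To make: C5-N3 and C6-O1. C5-O1 drops to a single bond, and C6-N3 drops to a single bond. The reactant is one open chain, the oxime of acetone with a formyl group on its oxime oxygen. Keep the atoms straight: C6 is the oxime carbon, carrying two methyl groups and the double bond to N3. N3 has no hydrogen and holds the chain oxygen, the unlabelled atom that links it to C5. C5 is the formyl carbon, with one hydrogen, the double bond to O1 and that same chain oxygen. O1 is the terminal carbonyl oxygen, bonded to C5 alone. In the product, C5-N3 closes a three-membered ring with the chain oxygen. C6-O1 closes another ring, of four atoms: C6, O1, C5 and N3. The two rings share C5-N3, which makes the product a small bicycle. C5 is now a stereocentre as drawn, bearing hydrogen, O1, N3 and the chain oxygen. C6 bears its two methyl groups, O1 and N3.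

Both barriers are electronic energies in the gas phase, counted from the minimum at the reactant end of the path, on geometries from B3LYP-D3(BJ)/def2-SVP. 67.8 kcal/mol at B3LYP/def2-SVP, 67.5 kcal/mol at B3LYP-D3(BJ)/def2-SVP: this step's barrier moves by -0.3 kcal/mol between the two. Of its class 36 steps are computed alike: for them that move has a median of -0.1 kcal/mol, and eight of ten lie between -0.9 kcal/mol and +0.3 kcal/mol: this step lies inside that span. In the median the class hardly moves, by -0.1 kcal/mol: what matters is the allowance; what carries over to a next step computed alike is the barrier at B3LYP/def2-SVP plus the class's median, with an allowance of 0.8 kcal/mol, as an estimate of the barrier at B3LYP-D3(BJ)/def2-SVP: the sum lay that near in eight of ten or more of the steps counted. 0.3 kcal/mol is this step's miss with nothing added, 0.2 kcal/mol its miss with the median added (67.8 kcal/mol gives 67.7 kcal/mol, against 67.5 kcal/mol at B3LYP-D3(BJ)/def2-SVP); the second is within the allowance. This step belongs to the 36 steps counted.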